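When `O=[C:7]=[C:2](Cl)Cl` meets `CC[C:3]#[C:4]C1OCCO1`, which carbon of the triple bond ends up joined to the carbonyl carbon?

Start with what the drawings show. In the ketene, C7 is the carbonyl carbon: it carries the oxygen and is doubly bonded to C2, and C2 carries the two chlorine atoms. In the alkyne, the triple bond runs between C3 and C4. C3 bears the ethyl group, the lighter of the two groups on that bond. C4 bears the heavier group. That group is a ring of five atoms, two of them oxygen.

Two new carbon-carbon bonds must form, and the alkyne can be joined to the ketene in two ways. One way is the lighter-group carbon to carbonyl carbon path: `O=[C:7]=[C:2](Cl)Cl.CC[C:3]#[C:4]C1OCCO1>>CC[C:3]1=[C:4](C2OCCO2)[C:2](Cl)(Cl)[C:7]1=O`. Here C7-C3 forms, and C2-C4 forms in the same step. The other way is the heavier-group carbon to carbonyl carbon path: `O=[C:7]=[C:2](Cl)Cl.CC[C:3]#[C:4]C1OCCO1>>CC[C:3]1=[C:4](C2OCCO2)[C:7](=O)[C:2]1(Cl)Cl`. Here C7-C4 forms, and C2-C3 forms in the same step.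

Each product is drawn with a ring of four carbon atoms that holds the ketone. The two products differ in the neighbour of the carbonyl carbon: in one it is the ring carbon with the ethyl group, in the other the ring carbon with the oxygen-containing ring. In both paths C2-C7 drops to a single bond, and C3-C4, triple in the alkyne, is drawn double in the product.

Three things are open. How far has each new bond come at each transition state? What barrier does each path show? And in what do the two transition states differ?

Take the new bonds one path at a time. Bond orders are Wiberg bond orders in the IAO basis, at B3LYP-D3(BJ)/def2-SVP. On the path that joins C3 to C7, C7-C3 stands at 53% of its change in bond order at the transition state of the lighter-group carbon to carbonyl carbon path, and C2-C4 stands at 11% of its change in bond order. On the path that joins C4 to C7, C7-C4 stands at 41% of its change in bond order at the transition state of the heavier-group carbon to carbonyl carbon path, and C2-C3 stands at 7% of its change in bond order.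

The next question is the height of each barrier. Unless something else is named, barriers are counted from the separated molecules and given in electronic energy, in the gas phase, at ωB97M-V/def2-TZVP//B3LYP-D3(BJ)/def2-SVP. Set side by side, from the lighter-group carbon to carbonyl carbon path to the heavier-group carbon to carbonyl carbon path the barrier in electronic energy above the separated molecules at ωB97M-V/def2-TZVP//B3LYP-D3(BJ)/def2-SVP in the gas phase goes down by 2.9 kcal/mol, from 12.6 kcal/mol to 9.7 kcal/mol. The heavier-group carbon to carbonyl carbon path is favoured over the lighter-group carbon to carbonyl carbon path, of the paths computed.

How do the two products compare, counted from the separate reactants? The reaction energy in electronic energy between the separate, relaxed molecules of the two sides at ωB97M-V/def2-TZVP//B3LYP-D3(BJ)/def2-SVP in the gas phase on the lighter-group carbon to carbonyl carbon path, -58.9 kcal/mol, and that on the heavier-group carbon to carbonyl carbon path, -59.4 kcal/mol, are about the same.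

Now the transition states themselves. Where on its path does each one stand? The transition state is early in both paths. How much of the bond change has been made by that point? The mean share of their change in bond order that the two forming bonds have made at the transition state of the lighter-group carbon to carbonyl carbon path, 32%, is larger than that at the transition state of the heavier-group carbon to carbonyl carbon path, 24%.

Within each pair of new bonds, which one has come further? At the transition state of the lighter-group carbon to carbonyl carbon path, C7-C3 is further along than C2-C4, and at the transition state of the heavier-group carbon to carbonyl carbon path, C7-C4 is further along than C2-C3. Both of these bonds run from C7 to a carbon of the alkyne.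

How evenly do the two new bonds of a path form? The synchronicity at the transition state of the lighter-group carbon to carbonyl carbon path, 0.35, is larger than that at the transition state of the heavier-group carbon to carbonyl carbon path, 0.29.

One last pair of barriers comes from the energies of the optimised structures themselves. The barrier in electronic energy above the separated molecules at B3LYP-D3(BJ)/def2-SVP in the gas phase on the lighter-group carbon to carbonyl carbon path, 5.5 kcal/mol, is higher than that on the heavier-group carbon to carbonyl carbon path, 3.2 kcal/mol.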